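The question is how high the barrier of the step `NC(=O)/[CH:6]=[CH:1]/[CH:7]=[CH:9]/CCC[CH:4]=[CH2:2]>>NC(=O)[C@@H:6]1[CH2:2][C@@H:4]2CCC[C@@H:9]2[CH:7]=[CH:1]1` lies when one set of geometries is taken through three levels of theory, and how far the numbers differ from level to level.

Two bonds have to be made, C9-C4 and C6-C2, and no bond has to break outright. C1-C6 drops to a single bond, C9-C7 drops to a single bond, and C4-C2 drops to a single bond. C7-C1, drawn single in the reactant, rises to a double bond. Three methylene groups link C9 to C4 and stay as they are, and the amide group stays on C6. The product `NC(=O)[C@H]1C=C[C@H]2CCC[C@H]2C1` holds a six-membered ring fused to a five-membered ring. The step drawn here, read from left to right, is an intramolecular Diels-Alder reaction.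

The saddle point and the minima on both sides were optimised at B3LYP-D3(BJ)/def2-SVP in the gas phase. The two other levels, B3LYP/6-31G(d) and PBE0-D3(BJ)/def2-SVP, are single points on those geometries. At the saddle point the ring fusion is cis, and the non-reacting carbonyl group on C6 is s-cis. What barrier does the geometry's own level give? What do the two single-point levels give for this saddle point? What reaction energy belongs to each level? By how much does each single-point barrier differ from the barrier at the geometry's own level?

Energies are given in electronic energy at B3LYP-D3(BJ)/def2-SVP in the gas phase and a barrier is counted from the reactant at its lowest located minimum, unless something else is named. On the way to the two new bonds, the reactant has to cross a barrier of 23.1 kcal/mol at B3LYP-D3(BJ)/def2-SVP in the gas phase, in electronic energy, above the reactant at its lowest located minimum. The first single point gives a barrier of 29.3 kcal/mol at B3LYP/6-31G(d)//B3LYP-D3(BJ)/def2-SVP in the gas phase, in electronic energy, above the reactant at its lowest located minimum. The second single point gives a barrier of 20.7 kcal/mol at PBE0-D3(BJ)/def2-SVP//B3LYP-D3(BJ)/def2-SVP in the gas phase, in electronic energy, above the reactant at its lowest located minimum.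

Now the product side of the step. The calculation arrives at a -30.5 kcal/mol reaction energy at B3LYP-D3(BJ)/def2-SVP in the gas phase, in electronic energy, between the reactant and the product, each at its lowest located minimum. The first single point has a -23.6 kcal/mol reaction energy at B3LYP/6-31G(d)//B3LYP-D3(BJ)/def2-SVP in the gas phase, in electronic energy, between the reactant and the product, each at its lowest located minimum. The second single point has a -41.1 kcal/mol reaction energy at PBE0-D3(BJ)/def2-SVP//B3LYP-D3(BJ)/def2-SVP in the gas phase, in electronic energy, between the reactant and the product, each at its lowest located minimum.

That leaves the differences for this one saddle point, taken in the same order of levels. From B3LYP-D3(BJ)/def2-SVP to B3LYP/6-31G(d)//B3LYP-D3(BJ)/def2-SVP the barrier, counted from the reactant at its lowest located minimum, rises by 6.2 kcal/mol; both barriers are in electronic energy in the gas phase. For the second single point, from B3LYP-D3(BJ)/def2-SVP to PBE0-D3(BJ)/def2-SVP//B3LYP-D3(BJ)/def2-SVP the barrier, counted from the reactant at its lowest located minimum, falls by 2.4 kcal/mol; both barriers are in electronic energy in the gas phase.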